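On seeing the structures, the forecaster thought of a three-atom dipole facing a two-carbon alkene. The step as drawn is `O=C1CC[N+:8](=[CH2:2])[N-:3]1.CC(=O)O[CH:1]=[CH2:5]>>CC(=O)O[C@@H:1]1[CH2:2][N:8]2CCC(=O)[N:3]2[CH2:5]1`.

The step drawn here, read from left to right, is a 1,3-dipolar cycloaddition of an azomethine imine to an alkene.

Partner A is `[CH2:2]=[N+:8]1CCC(=O)[N-:3]1`, which bears C2, N3 and N8, and partner B is `[CH2:5]=[CH:1]OC(C)=O`, which bears C1 and C5. In partner A a five-membered ring holds N3 and N8 side by side, and a carbonyl group stands on N3. C2 lies outside that ring, double-bonded to N8. N8 carries the positive formal charge and N3 the negative one. In partner B the acetoxy group stands on C1, and C5 is a methylene end. Two bonds form, C2-C1 and N3-C5. C2-N8 drops to a single bond, and C1-C5 drops to a single bond. A second five-membered ring closes in the product.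

How high should the climb be? The forecaster reasoned that the acetoxy oxygen would donate into the alkene. That donation should leave the excess electron density on C5 and make C1 the more electron-poor carbon. The forecaster judged C2 to be the electrophilic end of the dipole and N3 its nucleophilic end. Pairing C2 with C1 and N3 with C5 would then match like with like. Electronic push and pull between the partners should be weak on this path, so the barrier should sit a bit above that of a well-matched pair.

Where should the two forming bonds stand at the top? The forecaster thought the carbon-carbon contact should be the tighter of the two, since C2 should be the most electron-deficient site. The acetoxy group on C1 should slow that contact slightly, and N3-C5 should stay somewhat longer than C2-C1. Both distances should lie well away from those of finished bonds yet inside contact range, and the forecaster concluded that the transition state would be central.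

Does the path stop anywhere on the way? The path runs in one stage.

How high is the barrier, then? Unless the sentence names something else, read every energy as electronic energy at M06-2X/def2-TZVP on geometries from B3LYP-D3(BJ)/def2-SVP in the gas phase and every barrier as measured from the separated molecules. A first figure is a 6.8 kcal/mol barrier in electronic energy above the separated molecules at B3LYP-D3(BJ)/def2-SVP in the gas phase. The second figure is an 11.8 kcal/mol barrier in electronic energy above the separated molecules at M06-2X/def2-TZVP//B3LYP-D3(BJ)/def2-SVP in the gas phase. The blind forecast of 16.5 kcal/mol for the barrier in electronic energy above the separated molecules at M06-2X/def2-TZVP//B3LYP-D3(BJ)/def2-SVP in the gas phase proved 4.7 kcal/mol too high.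

What does the climb cost each partner? The electronic distortion energy of partner A at B3LYP-D3(BJ)/def2-SVP in the gas phase, 14.1 kcal/mol, is larger than that of partner B, 10.3 kcal/mol. Against that cost stands an electronic interaction energy of -17.7 kcal/mol between the two distorted partners at the transition state at B3LYP-D3(BJ)/def2-SVP in the gas phase.

Which pair of frontier orbitals faces the other across the smaller gap? Partner B brings the HOMO of partner B at -7.0 eV at B3LYP-D3(BJ)/def2-SVP, and partner A brings the LUMO of partner A at -1.7 eV at B3LYP-D3(BJ)/def2-SVP. The gap from the HOMO of partner B to the LUMO of partner A at B3LYP-D3(BJ)/def2-SVP, 5.3 eV, is smaller than the gap from the HOMO of partner A to the LUMO of partner B at B3LYP-D3(BJ)/def2-SVP, 5.7 eV.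

What lies beyond the top of the path? The two sides of the drawing are separated by a -42.0 kcal/mol reaction energy in electronic energy between the separate, relaxed molecules of the two sides at M06-2X/def2-TZVP//B3LYP-D3(BJ)/def2-SVP in the gas phase.

What are the contacts at the top? The optimised saddle point has a C2-C1 distance of 2.15 Å at the transition state. The forecast of 2.20 Å for C2-C1 proved 0.05 Å too long, which counts as a hit. At the nitrogen end, the same structure has an N3-C5 distance of 2.20 Å. The forecast of 2.28 Å for N3-C5 proved 0.08 Å too long, which counts as a hit. For the product, the path ends at a C2-C1 distance of 1.54 Å at the product end of the path and an N3-C5 distance of 1.44 Å.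

How far along the path, then, does the saddle point stand? In what comes next, by bond order is meant the Wiberg bond order in the IAO basis, by charge the IAO charge, at B3LYP-D3(BJ)/def2-SVP. The forming bonds show a C2-C1 bond order of 0.40 at the transition state and an N3-C5 bond order of 0.34. The two bonds drawn double on the left show a C2-N8 bond order of 1.35 and a C1-C5 bond order of 1.49. C2-C1 has made 41% of its change in bond order, and N3-C5 has made 34% of its change in bond order. On average the two forming bonds stand at 38% of their change in bond order. The blind forecast that the transition state would be central does not hold: the saddle point is early.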